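`[CH2:8]=[CH:4][CH:1]=[CH2:6].c1cc(C[CH:3]=[O:5])co1`

A single replacement separates the two reactions: where the hydrogen member has a hydrogen on the diene terminus C6, the fluoro member has fluorine. The hydrogen member is drawn as `[CH2:8]=[CH:4][CH:1]=[CH2:6].c1cc(C[CH:3]=[O:5])co1>>c1cc(C[C@@H:3]2[CH2:8][CH:4]=[CH:1][CH2:6][O:5]2)co1`, and the fluoro member as `F/[CH:6]=[CH:1]/[CH:4]=[CH2:8].c1cc(C[CH:3]=[O:5])co1>>F[C@@H:6]1[CH:1]=[CH:4][CH2:8][C@@H:3](Cc2ccoc2)[O:5]1`. The aldehyde partner `[O:5]=[CH:3]Cc1ccoc1` is common to both, and its furan ring, attached through a methylene link to C3, takes part in neither new bond.

Two bonds form in each reaction. C8-C3 joins the methylene end of the diene to the carbonyl carbon, and C6-O5 joins the other diene terminus to the carbonyl oxygen. C3-O5 drops to a single bond, C8-C4 and C1-C6 each drop to a single bond, and C4-C1 rises to a double bond. The product holds a ring of six atoms.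

The fluoro group therefore stands directly on a reacting atom: C6 gains a bond, and in the product of the fluoro member it bears both fluorine and the ring oxygen O5. What does this one replacement do to the barrier? Does the new bond at C6 respond at the transition state, or the new bond at the other terminus? Where does each reaction end?

For the energies that follow, unless something else is named, barriers are counted from the separated molecules and given in electronic energy, in the gas phase, at ωB97M-V/def2-TZVP//B3LYP-D3(BJ)/def2-SVP. The calculation finds that from the hydrogen member to the fluoro member the barrier in electronic energy above the separated molecules at ωB97M-V/def2-TZVP//B3LYP-D3(BJ)/def2-SVP in the gas phase goes down by 4.0 kcal/mol, from 25.4 kcal/mol to 21.4 kcal/mol.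

Each transition state can now be read bond by bond; here bond orders are Wiberg bond orders in the IAO basis, at B3LYP-D3(BJ)/def2-SVP. The fluoro group sits on C6, one end of C6-O5. How far has that bond come in each member? In the computed structures, the share of its change in bond order that C6-O5 has made at the transition state of the fluoro member, 30%, is smaller than that at the transition state of the hydrogen member, 36%.

Next comes C8-C3, formed at the diene terminus that carries the same atoms in both members. What do its progress and the two forming distances look like? Set side by side, the two members are about the same in the C8-C3 distance, the C6-O5 distance and the share of its change in bond order that C8-C3 has made, all at the transition state. The two new bonds can also be compared within one member, and C8-C3 is further along than C6-O5 at the transition state of the fluoro member.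

The remaining question concerns the end of the step, where the new ring is complete in both members. Between reactants and product, the reaction energy in electronic energy between the separate, relaxed molecules of the two sides at ωB97M-V/def2-TZVP//B3LYP-D3(BJ)/def2-SVP in the gas phase for the hydrogen member, -27.7 kcal/mol, is higher than that for the fluoro member, -37.0 kcal/mol.

The geometry optimisations carry barriers of their own, and the barrier in electronic energy above the separated molecules at B3LYP-D3(BJ)/def2-SVP in the gas phase for the fluoro member, 16.3 kcal/mol, is lower than that for the hydrogen member, 20.1 kcal/mol.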